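I start with what is drawn. The reactant is `C=[CH:9][CH:4](C)[C:5](=[O:2])[NH:3]C`. C4 carries a methyl group, the vinyl carbon C9 and the carbonyl carbon C5. C5 is double-bonded to O2 and single-bonded to N3. N3 carries a methyl group and a hydrogen. C9 is one end of a terminal double bond.

Now the products: `C[CH:4]=[C:5]=[O:2]` and `C=[CH:9][NH:3]C`. I compare atom by atom. In the amine fragment C9 sits on N3. That link is absent in the reactant, so N3-C9 forms. The vinyl group has left C4, so C4-C9 breaks. The nitrogen has left the carbonyl carbon, so N3-C5 breaks. What remains is C4, C5 and O2 in a row, and C4-C5 rises to a double bond. I count one bond made and two bonds cut.

The atoms N3, C5, C4 and C9 close a ring of four at the transition state. O2 stands outside that ring.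

My questions are these. Where do the atoms stand at a point near the reactant end, and what is the energy there? Where on the path is the top, and how high is it? Does the nitrogen take hold of C9 and let go of C5 at once, or one after the other? What is left of the three bonds at the product end?

I fix my conventions. For the bonds, by bond order is meant the Wiberg bond order in the IAO basis. For the energies, energies are given in electronic energy at B3LYP-D3(BJ)/def2-SVP in the gas phase, unless something else is named, and a barrier is counted from the minimum at the reactant end of the path.

I walk the path from the reactant end. I look at the gap from nitrogen to the vinyl carbon, and at the two bonds that must go. In the calculation, at 25% of the stretch of the path in which the bonds change the electronic energy at B3LYP-D3(BJ)/def2-SVP in the gas phase is 63.7 kcal/mol above the minimum at the reactant end of the path, with N3-C9 at 1.92 Å (bond order 0.27), C4-C9 at 1.73 Å (0.86), N3-C5 at 1.48 Å (0.91).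

Next I want the top. Its place comes out like this: the transition state lies at 42% of the stretch of the path in which the bonds change. For its height the computed path has a barrier of 85.8 kcal/mol in electronic energy above the minimum at the reactant end of the path at B3LYP-D3(BJ)/def2-SVP in the gas phase. A single-point energy on the same geometry yields a barrier of 87.1 kcal/mol in electronic energy above the minimum at the reactant end of the path at ωB97M-V/def2-TZVP//B3LYP-D3(BJ)/def2-SVP in the gas phase.

Now the sequence at nitrogen. It has one bond to make and one to give up. The bond orders settle it: along the path N3-C9 changes before N3-C5.

I go on to the product end. There I look at the same three distances again, and at how much binding is left between the two fragments. The calculation finds that at 99% of the stretch of the path in which the bonds change the electronic energy at B3LYP-D3(BJ)/def2-SVP in the gas phase is 52.1 kcal/mol above the minimum at the reactant end of the path, with N3-C9 at 1.40 Å (bond order 1.10), C4-C9 at 2.83 Å (0.00), N3-C5 at 2.27 Å (0.15).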